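What sits on the atoms that must react? In `C1CC[CH:1]=[N+:9]([O-:3])C1`, C1 is a ring carbon that carries one hydrogen and is joined by a double bond to N9. The ring has six members, and N9 belongs to it. N9 has a formal positive charge and bears O3, which has a formal negative charge and nothing else attached. In `c1cc([C:5]#[CH:6])ccn1`, a triple bond runs between C5 and C6. C5 bears a pyridine ring, attached at the carbon opposite the ring nitrogen, and C6 bears a hydrogen.

What has to be settled next is which end meets which, and two pairings are possible. On the path called substituted carbon at carbon, `C1CC[CH:1]=[N+:9]([O-:3])C1.c1cc([C:5]#[CH:6])ccn1>>c1cc([C:5]2=[CH:6][O:3][N:9]3CCCC[C@H:1]32)ccn1`, C1-C5 forms and O3-C6 forms. On the path called substituted carbon at oxygen, `C1CC[CH:1]=[N+:9]([O-:3])C1.c1cc([C:5]#[CH:6])ccn1>>c1cc([C:5]2=[CH:6][C@H:1]3CCCC[N:9]3[O:3]2)ccn1`, C1-C6 forms and O3-C5 forms. The names say where the pyridine-bearing carbon ends up: bonded to C1 in `[CH:6]1=[C:5](c2ccncc2)[C@@H:1]2CCCC[N:9]2[O:3]1` and to O3 in `[CH:6]1=[C:5](c2ccncc2)[O:3][N:9]2CCCC[C@H:1]12`. Each product has a new five-membered ring holding C1, N9, O3, C5 and C6, with a double bond between C5 and C6. On both paths C1-N9 drops to a single bond. At each transition state the reacting atoms form a ring of five atoms.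

What could be guessed from these drawings alone? The forecaster reasoned that the largest orbital coefficient of the alkyne would lie on C6. It reasoned that the dipole end with the largest coefficient would be C1, and that C1 with C6 would be the better-matched pairing. The forecaster argued that the pyridine ring on C5 would come into contact with the six-membered ring if C5 bonded to C1. It thought that a bond from C5 to the small oxygen would cost little. The forecaster expected that the substituted carbon at oxygen path would have the lower barrier.

What follows is electronic energy at ωB97M-V/def2-TZVP on geometries from B3LYP-D3(BJ)/def2-SVP in the gas phase, with each barrier counted from the separated molecules, wherever nothing else is named. The blind forecast that the substituted carbon at oxygen path would have the lower barrier does not hold: the barrier in electronic energy above the separated molecules at ωB97M-V/def2-TZVP//B3LYP-D3(BJ)/def2-SVP in the gas phase on the substituted carbon at carbon path, 9.3 kcal/mol, and that on the substituted carbon at oxygen path, 8.5 kcal/mol, are about the same.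

Is the space between those two barriers enough to separate the paths? The barrier in electronic energy above the separated molecules at ωB97M-V/def2-TZVP//B3LYP-D3(BJ)/def2-SVP in the gas phase of the substituted carbon at oxygen path and that of the substituted carbon at carbon path lie 0.8 kcal/mol apart, which counts as about the same. The substituted carbon at oxygen path and the substituted carbon at carbon path lie too close to name a winner.

Does the geometry at the saddle points tell the paths apart? The optimised structures have lengths of 2.34 Å for C1-C5 and 1.85 Å for O3-C6 at the transition state of the substituted carbon at carbon path and lengths of 2.15 Å for C1-C6 and 2.22 Å for O3-C5 at the transition state of the substituted carbon at oxygen path.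

Distances alone leave open how far each path has travelled from the starting molecules, and that calls for a second measure. By bond order is meant the Wiberg bond order in the IAO basis, at B3LYP-D3(BJ)/def2-SVP. The transition state is early in both paths, and the two paths are about the same in the mean share of their change in bond order that the two forming bonds have made and the synchronicity, all at the transition state.

Do the two products differ in energy relative to the starting pair? The reaction energy in electronic energy between the separate, relaxed molecules of the two sides at ωB97M-V/def2-TZVP//B3LYP-D3(BJ)/def2-SVP in the gas phase on the substituted carbon at oxygen path, -51.7 kcal/mol, is lower than that on the substituted carbon at carbon path, -49.8 kcal/mol.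

One doubt remains: do the barriers look different with the method that supplied the geometries? The barrier in electronic energy above the separated molecules at B3LYP-D3(BJ)/def2-SVP in the gas phase on the substituted carbon at oxygen path, 3.3 kcal/mol, is lower than that on the substituted carbon at carbon path, 4.6 kcal/mol.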